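Student: How does this reaction run, and in what order do its two new bonds change?

Tutor: Let us take it slowly and begin with the drawing, which is `Cl[C:3]#[N+:7][N-:8]c1ccccc1.COC(=O)OC[C:5]#[CH:4]>>COC(=O)OC[c:5]1[n:8](-c2ccccc2)[n:7][c:3](Cl)[cH:4]1`. Look at the first molecule, `Cl[C:3]#[N+:7][N-:8]c1ccccc1`. C3 carries the chlorine atom and is joined by a triple bond to N7, which bears a formal positive charge. N7 is joined to N8, which bears a formal negative charge and also carries the phenyl ring. Now the second molecule, `COC(=O)OC[C:5]#[CH:4]`. Its triple bond runs between C4 and C5. C4 is the terminal carbon and carries one hydrogen. C5 carries a methylene group, and that group leads through an oxygen atom to the carbonate group, which ends in a methyl group.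

The product, `COC(=O)OC[c:5]1[n:8](-c2ccccc2)[n:7][c:3](Cl)[cH:4]1`, holds a ring of five atoms. The ring runs from C3 to N7, N8, C5, C4 and back to C3. The chlorine atom stays on C3, the phenyl ring on N8, the methylene group on C5 and the hydrogen on C4. Two new bonds form: C3-C4 and N8-C5.

As drawn, from left to right, this step is a 1,3-dipolar cycloaddition of a nitrile imine to an alkyne.

Two conventions come in here. Unless something else is named, an energy here is an electronic energy at B3LYP-D3(BJ)/def2-SVP in the gas phase, and a barrier is counted from the complex of the two partners. Bond orders are Wiberg bond orders in the IAO basis.

Now follow the path from the reactant end. Where does the transition state lie? The transition state comes at 16% of the stretch of the path in which the bonds change. How far have the bond changes come there? Judged by how far the bond changes have come at the transition state, 12% on average (under 40% early, over 60% late), the transition state is early; the per cent of the stretch says where it lies on the way, which is another measure. As for the height of that saddle point, the calculation has a barrier in electronic energy above the complex of the two partners at B3LYP-D3(BJ)/def2-SVP in the gas phase that comes to 6.5 kcal/mol. Beside it stands a barrier in electronic energy above the complex of the two partners at ωB97M-V/def2-TZVP//B3LYP-D3(BJ)/def2-SVP in the gas phase that comes to 8.9 kcal/mol.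

Keep your eye on C3 with C4 and on N8 with C5. At 24% of the stretch of the path in which the bonds change the electronic energy at B3LYP-D3(BJ)/def2-SVP in the gas phase is 5.7 kcal/mol above the complex of the two partners, with C3-C4 at 2.19 Å (bond order 0.32), N8-C5 at 2.54 Å (0.18).

Do the two new bonds change together or one after the other? Along the path C3-C4 changes before N8-C5. Each new bond also has a midpoint of its change. C3-C4 reaches half of its change at 41% of the stretch of the path in which the bonds change, and N8-C5 reaches half of its change at 60% of that stretch. The path runs in one stage.

Go on along the path to the same two pairs of atoms, C3 with C4 and N8 with C5. At 75% of the stretch of the path in which the bonds change the electronic energy at B3LYP-D3(BJ)/def2-SVP in the gas phase is 48.3 kcal/mol below the complex of the two partners, with C3-C4 at 1.50 Å (bond order 1.10), N8-C5 at 1.83 Å (0.85). At 75% of that stretch the path is not yet at its end: the energy there lies 58.0 kcal/mol above the minimum at the product end of the path. The calculation gives a -106.3 kcal/mol reaction energy in electronic energy between the minima at the two ends of the path at B3LYP-D3(BJ)/def2-SVP in the gas phase.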